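`c1ccc([N-:7][N+:4]#[CH:9])cc1.CCC[CH:3]=[CH2:5]`

Two bonds have to be made on this board, C9-C5 and N7-C3, and the step as drawn is `c1ccc([N-:7][N+:4]#[CH:9])cc1.CCC[CH:3]=[CH2:5]>>CCC[C@H:3]1[N:7](c2ccccc2)[N:4]=[CH:9][CH2:5]1`. The step drawn here, read from left to right, is a 1,3-dipolar cycloaddition of a nitrile imine to an alkene. Nothing in the drawing has to be broken outright.

Let us read the left side atom by atom. In `c1ccc([N-:7][N+:4]#[CH:9])cc1` the phenyl ring hangs on N7, N7 is joined to N4, and N4 is tied to C9 by a triple bond. C9 carries one hydrogen. We mark a minus sign on N7 and a plus sign on N4. The chain of three atoms has N7 and C9 at its two ends. In `CCC[CH:3]=[CH2:5]` we have a double bond between C3 and C5. C3 bears the propyl chain, and C5 is a methylene end.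

Now the right side. The drawn product `CCC[C@H:3]1[N:7](c2ccccc2)[N:4]=[CH:9][CH2:5]1` holds a five-membered ring, with the phenyl group on one nitrogen and the propyl chain on the neighbouring carbon. Walking round it from C3, we meet N7, N4, C9 and C5, and then C3 again. C5-C3 drops to a single bond, and C9-N4 drops to a double bond. Both changes can be read straight from the two sides of the drawing.

What we want now is a walk along the path from the reactant end to the product end, with our eyes on these atoms. We fix our terms for that walk. The level is B3LYP-D3(BJ)/def2-SVP in the gas phase, the energies are given in electronic energy and a barrier is counted from the complex of the two partners, unless something else is named. The bond orders are of Wiberg's kind, in the IAO basis and the charges are IAO charges.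

Our eyes go to the pairs C9 with C5 and N7 with C3: 24% into the stretch of the path in which the bonds change, the electronic energy at B3LYP-D3(BJ)/def2-SVP in the gas phase stands at 7.9 kcal/mol above the complex of the two partners; C9-C5 is 2.36 Å long (bond order 0.22), N7-C3 is 2.58 Å long (0.14).

Where does the transition state lie? The transition state comes at 27% of the stretch of the path in which the bonds change.

How high is it? The calculation finds a barrier that comes to 8.0 kcal/mol above the complex of the two partners, in electronic energy at B3LYP-D3(BJ)/def2-SVP in the gas phase. Right beside it stands a barrier that comes to 10.8 kcal/mol above the complex of the two partners, in electronic energy at ωB97M-V/def2-TZVP//B3LYP-D3(BJ)/def2-SVP in the gas phase.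

What kind of transition state do we have on the board? Judged by how far the bond changes have come at the transition state, 21% on average (under 40% early, over 60% late), the transition state is early; the per cent of the stretch says where it lies on the way, which is another measure. The path has a single stage.

Now we return to C9-C5 and N7-C3: 49% into the stretch of the path in which the bonds change, the electronic energy at B3LYP-D3(BJ)/def2-SVP in the gas phase stands at 0.9 kcal/mol below the complex of the two partners; C9-C5 is 1.90 Å long (bond order 0.67), N7-C3 is 2.38 Å long (0.39).

At 49% of that stretch the path is not yet at its end: the energy there lies 58.0 kcal/mol above the minimum at the product end of the path. The calculation gives a reaction energy of -58.9 kcal/mol between the minima at the two ends of the path, in electronic energy at B3LYP-D3(BJ)/def2-SVP in the gas phase.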